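`C[C:5](=O)[O:1]/[CH:6]=[N:8]/C1CC1>>C[C:5](=O)[N:8](C1CC1)[CH:6]=[O:1]`

`CC(C)/[N:8]=[CH:6]/[O:1][C:5](C)=O>>CC(C)[N:8]([C:5](C)=O)[CH:6]=[O:1]`

One class holds both reactions shown: taken from left to right as drawn, either one is a Mumm rearrangement.

One group separates the two reactions: the cyclopropyl member has a cyclopropyl group on N8, and the isopropyl member has an isopropyl group on that same atom. On the left-hand side of each stands a chain in which the acetyl carbon C5 is joined to O1, O1 to C6, and C6 to N8 by a double bond. On the right-hand side, N8 carries the acetyl group through C5 and a formyl group through C6, with O1 now the formyl oxygen. The new bond is N8-C5, and O1-C5 is lost. C6-O1 rises to a double bond, and C6-N8 drops to a single bond. In both members, on both sides, the changed group sits on N8, an atom whose bonds change.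

What is compared throughout is the electronic reaction energy in the gas phase; the structures of reactants and products were optimised once, at B3LYP-D3(BJ)/def2-SVP, and both levels use them; either member's reaction energy is a difference between the reactant and the product, each at its lowest located minimum: right-hand side less left-hand side; a difference of 1.0 kcal/mol or less is too close to call; above that, the lower reaction energy is the more negative or less positive one.

Taken at M06-2X/def2-TZVP, the reaction energy is -15.3 kcal/mol in the cyclopropyl member's case and -13.2 kcal/mol in the isopropyl member's; the two differ by 2.1 kcal/mol, with the cyclopropyl member the lower.

At ωB97M-V/def2-TZVP the cyclopropyl member shows a reaction energy of -15.9 kcal/mol, the isopropyl member one of -13.5 kcal/mol; the difference comes to 2.4 kcal/mol, and the lower value belongs to the cyclopropyl member.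

The isopropyl member's reaction energy less the cyclopropyl member's equals the energy of an exchange on paper, in which the isopropyl member's reaction runs forwards and the cyclopropyl member's backwards.

As the level changes, the cyclopropyl member's reaction energy shifts by -0.6 kcal/mol, the isopropyl member's by -0.3 kcal/mol; the difference reads +2.1 kcal/mol at M06-2X/def2-TZVP and +2.4 kcal/mol at ωB97M-V/def2-TZVP and so changes by 0.3 kcal/mol.

For 141 counted pairs from 117 reactions of the class, 0.2 kcal/mol is the median size of a difference's change, 0.3 kcal/mol that of a reaction energy's shift; in eight pairs out of ten the change is 0.9 kcal/mol or less; a lower member is named at M06-2X/def2-TZVP in 108 pairs; at ωB97M-V/def2-TZVP that member stays lower in 105, gives way in none, and the call is too close in 3; this pair is one of the pairs counted for the class.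

For one more pair from the class, the difference at M06-2X/def2-TZVP serves as the estimate at ωB97M-V/def2-TZVP, to within 0.9 kcal/mol eight times out of ten; of the 108 ranked pairs the ranking survives in 105; a difference changes by 0.2 kcal/mol in the median, a reaction energy on its own shifts by 0.3 kcal/mol: more, though not twice as much; what is measured is the change of level, not the error of either level.

This pair: a change of 0.3 kcal/mol in the difference, within the 0.9 kcal/mol that covers eight pairs in ten; and the cyclopropyl member keeps the lower reaction energy from M06-2X/def2-TZVP to ωB97M-V/def2-TZVP.

How often such an estimate holds was counted on some computed cases of the class; for further cases it may hold less often.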